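Take the two structures as you see them drawn. The diene `Cl[C:7]([CH:8]=[CH2:9])=[CH2:5]` carries one chlorine, on C7, and C7 stands next to the terminal carbon C5; the other terminal carbon is C9. The quinone carries one chlorine as well, on the ring. Labelled for one ring double bond it is `O=C1C=C(Cl)C(=O)[CH:1]=[CH:6]1`, where C1 and C6 bear only hydrogens. Labelled for the other it is `O=C1C=CC(=O)[CH:10]=[C:11]1Cl`, where C11 bears the chlorine and C10 a hydrogen. Each of these four carbons stands next to a carbonyl group.

Where is the fork? Two bonds form, and the reacting atoms make a ring of six atoms at the transition state. Path 1 and path 2 form C5-C1 and C9-C6. Path 3 and path 4 form C5-C6 and C9-C1. Path 5 and path 6 form C5-C10 and C9-C11. Path 7 and path 8 form C5-C11 and C9-C10. Inside each pair the same bonds form, and the two paths go by different names: path 1, path 3, path 5 and path 7 are endo, while path 2, path 4, path 6 and path 8 are exo. In all eight, C8-C7 rises to a double bond, and C9-C8 and C7-C5 drop to a single bond, as does the quinone's reacting double bond, C1-C6 or C10-C11.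

What would you expect from the structures alone? The forecaster reasoned that the chlorine on C11 would make C10-C11 the poorer partner, with a quaternary carbon having to form there. It expected that every path onto C1-C6 would have a barrier below every path onto C10-C11. It reasoned that the carbonyl groups would stack over the diene framework in the endo approach, and that endo should come before exo on each double bond. It judged that C5 would be the more nucleophilic end of the diene. It expected that C1 would be slightly the more electrophilic carbon, which would put forming C5-C1 just before forming C5-C6. It reasoned that C10 would be the electrophilic end of the other double bond, and that forming C5-C10 should come before forming C5-C11. It judged that the split between endo and exo should rank above the split by orientation.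

Now for the energies. Unless something else is named, an energy here is an electronic energy at ωB97M-V/def2-TZVP on geometries from B3LYP-D3(BJ)/def2-SVP in the gas phase, and a barrier is counted from the separated molecules. The blind forecast that the barriers would rise in the order path 1, path 3, path 2, path 4, path 5, path 7, path 6 and path 8 does not hold: in rising order of the barrier in electronic energy above the separated molecules at ωB97M-V/def2-TZVP//B3LYP-D3(BJ)/def2-SVP in the gas phase: path 3, 13.1 kcal/mol, and path 1, 13.3 kcal/mol, about the same; path 5, 14.8 kcal/mol, and path 7, 14.8 kcal/mol, about the same; path 4, 16.0 kcal/mol, and path 2, 16.1 kcal/mol, about the same; path 6, 17.7 kcal/mol, and path 8, 18.2 kcal/mol, about the same.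

Take path 3 and path 1, which share the double bond C1-C6 and the name endo. The barrier in electronic energy above the separated molecules at ωB97M-V/def2-TZVP//B3LYP-D3(BJ)/def2-SVP in the gas phase of path 3 and that of path 1 lie 0.2 kcal/mol apart, which counts as about the same. Path 3 and path 1 lie too close to name a winner. Over all eight, you have a range of 5.1 kcal/mol between the lowest and the highest value of the barrier in electronic energy above the separated molecules at ωB97M-V/def2-TZVP//B3LYP-D3(BJ)/def2-SVP in the gas phase in the series.

What do the transition states look like? Charges are IAO charges and bond orders are Wiberg bond orders in the IAO basis, at B3LYP-D3(BJ)/def2-SVP. The transition state is early in all eight paths. On the double bond with only hydrogens, C5-C1 stands at 35% of its change in bond order at the transition state of path 1, and C9-C6 stands at 33% of its change in bond order. C5-C1 and C9-C6 are about equally far along at the transition state of path 1. With the other orientation on that double bond, C9-C1 stands at 31% of its change in bond order at the transition state of path 3, and C5-C6 stands at 37% of its change in bond order. On the chlorinated double bond, C5-C10 stands at 46% of its change in bond order at the transition state of path 5, and C9-C11 stands at 26% of its change in bond order. C5-C10 is further along than C9-C11 at the transition state of path 5. With the other orientation there, C9-C10 stands at 42% of its change in bond order at the transition state of path 7, and C5-C11 stands at 29% of its change in bond order.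

And the charges on the ring carbons? The calculation has C6 with a charge of -0.18 e at the transition state of path 1, beside C1 with a charge of -0.17 e. On the chlorinated double bond you find C11 with a charge of -0.07 e at the transition state of path 5, beside C10 with a charge of -0.17 e.

What about the two sides of the reaction? In rising order of the reaction energy in electronic energy between the separate, relaxed molecules of the two sides at ωB97M-V/def2-TZVP//B3LYP-D3(BJ)/def2-SVP in the gas phase: path 6, -46.3 kcal/mol, and path 5, -46.2 kcal/mol, and path 7, -46.1 kcal/mol, and path 8, -46.1 kcal/mol, and path 3, -45.9 kcal/mol, and path 4, -45.9 kcal/mol, and path 1, -45.8 kcal/mol, and path 2, -45.8 kcal/mol, about the same.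

You can set a second pair of values beside path 3 and path 1. The calculation also comes to a barrier on path 3 of 6.0 kcal/mol in electronic energy above the separated molecules at B3LYP-D3(BJ)/def2-SVP in the gas phase. Next to it stands a barrier on path 1 of 6.2 kcal/mol in electronic energy above the separated molecules at B3LYP-D3(BJ)/def2-SVP in the gas phase.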